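Let's begin at the reactant end of the path, before any bond has started to change. You have this reaction in front of you: `COC[C@@H:3]1[C:7](=O)[CH:1]=[C:2]1c1ccccc1>>COC/[CH:3]=[C:2](\c1ccccc1)[CH:1]=[C:7]=O`. The step drawn here, read from left to right, is an electrocyclic ring opening of a cyclobutenone to a vinylketene.

What do you have at the start? The reactant `COC[C@@H:3]1[C:7](=O)[CH:1]=[C:2]1c1ccccc1` is a cyclobutenone: a four-membered carbocycle with a carbonyl group in the ring and one carbon-carbon double bond. Now walk round its atoms: C3, C7, C1, C2, and back to C3. C7 is the carbonyl carbon, joined to C3 and C1 inside the ring and doubly bonded to its oxygen. C1 and C2 share the double bond of the ring. C3 is the saturated ring carbon, joined to C7 and C2, and it is a stereocentre as drawn.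

What does each reacting atom carry? C3 bears a hydrogen and a methoxymethyl group, attached through its methylene carbon, with the ether oxygen one atom further out. C2 bears a phenyl group. C1 bears a hydrogen. C7 bears its oxygen and nothing else. So the phenyl group stands on the ring neighbour of C3, and the methoxymethyl group stands on C3 itself, at one end of the bond that goes.

Which bonds change? C7-C3 breaks. That is the one bond lost, and no bond forms between atoms that were unbonded in the reactant. Three further bonds change their order. C7-C1 rises to a double bond. C2-C3 rises to a double bond. C1-C2 drops to a single bond.

And where does that leave you? The product `COC/[CH:3]=[C:2](/[CH:1]=[C:7]=O)c1ccccc1` is a vinylketene, an open chain that runs C3, C2, C1, C7 and ends at the oxygen. C7 now has double bonds on both sides, to C1 and to its oxygen. C3 has become an alkene carbon that still holds its hydrogen and its methoxymethyl group, and C2 still holds the phenyl group. The stereocentre at C3 is gone, and the drawn product fixes the geometry of the C2-C3 double bond.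

How far along the path from one structure to the other does the saddle point lie?

How far a bond has come means the share that it has made of its change in Wiberg bond order between the path's two ends; energies are electronic, at B3LYP-D3(BJ)/def2-SVP, in the gas phase, counted from the minimum at the reactant end of the path. 26.2 kcal/mol up to the saddle point, +3.2 kcal/mol from end to end of the path. The saddle point has C7-C3 at 2.11 Å (bond order 0.43). The 632 steps of its class, computed alike, have a median of 59% for how far the breaking bond has come at the saddle point, and eight of ten lie between 56% and 63%; here it is 56%: this step lies at the lower edge of that span, within a point of its end. Of these steps the half with a reaction energy of -1.5 kcal/mol or under has its saddle points at a median of 58%, the other half at 60%: in this class the bonds have come less far at the saddle points of the steps with the lower reaction energies; this step is of the half with the higher reaction energies. Its class beside two others computed alike, in the order of their median reaction energies; each gives that median and the median of how far the bonds have come at the saddle points: a Curtius rearrangement, 165 steps: -47.7 kcal/mol, 35%; a loss of carbon dioxide from a beta-lactone ([2+2] cycloreversion to an alkene), 142 steps: -14.7 kcal/mol, 59%; this step's class, 632 steps: -1.5 kcal/mol, 59%. In this step's class the bonds have come within 4 points of the class's median in eight of ten or more of the steps: so much to allow for on a next step of the class; less far the lower that next step's reaction energy. At the more reliable ωB97M-V/def2-TZVP the median reaction energy for the Curtius rearrangement would be about -56 kcal/mol in place of -47.7 kcal/mol.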